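In the structures as drawn, `COC(=O)C[C:2](=[CH2:5])[N-:4][N+:7]#[C:6]C>>COC(=O)C[C:2]1=[N:4][N:7]=[C:6](C)[CH2:5]1`, a methyl group stands on C6 and a methylene link to a methyl ester group stands on C2, while C5 carries two hydrogens and neither N4 nor N7 carries a substituent. The step drawn here, read from left to right, is a 1,5-electrocyclisation of an N-vinyl nitrile imine. The reactant holds the reacting atoms in an open chain, C5, C2, N4, N7, C6. C5 is a terminal methylene carbon, joined to C2 by a double bond. C2 is also bonded to N4, which carries the formal negative charge. N4 is singly bonded to N7, which carries the formal positive charge. N7 is joined to C6 by a triple bond, and the methyl group is the only other neighbour of C6. The ester group is separated from C2 by the methylene link, and none of its bonds changes. The two ends of the chain, C5 and C6, are the atoms that must become bonded. C6-C5 forms, and it is the only bond drawn as new. N4-C2 rises to a double bond. C2-C5 drops to a single bond. The triple bond C6-N7 becomes a double bond. N4-N7 is drawn as a single bond on both sides of the arrow. The product is a neutral five-membered ring with two carbon-nitrogen double bonds; C5 now bears its two hydrogens as a ring methylene carbon between C2 and C6, and both formal charges are gone. Electronic energies in the gas phase, barriers from the reactant at its lowest located minimum; both levels on geometries from B3LYP-D3(BJ)/def2-SVP. This step's barrier reads 18.7 kcal/mol at B3LYP-D3(BJ)/def2-SVP and 14.7 kcal/mol at ωB97M-V/def2-TZVP, a move by -4.0 kcal/mol. Of its class 99 steps are computed alike: for them that move has a median of -3.3 kcal/mol, and eight of ten lie between -4.6 kcal/mol and -2.9 kcal/mol: this step lies inside that span. For a next step of this class computed alike: add the class's median to the barrier at B3LYP-D3(BJ)/def2-SVP and allow for 1.3 kcal/mol: in eight of ten or more of these steps the sum lay that near the barrier at ωB97M-V/def2-TZVP. On this step itself 18.7 kcal/mol with the median added gives 15.4 kcal/mol, 0.7 kcal/mol from the 14.7 kcal/mol at ωB97M-V/def2-TZVP: within that allowance; with nothing added the two barriers lie 4.0 kcal/mol apart; this step is one of the 99 steps counted.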